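The reactant side as drawn is an amidinium ylide: a central carbon bearing a methyl group, a dimethylamino group and a protonated imine nitrogen, which is bonded in turn to an anionic nitrogen carrying an amino group. In the labelled reaction `C/[C:6]([N:4](C)[CH3:5])=[NH+:3]/[N-:9]N>>C/[C:6](=[N:4]\C)[NH:3][N:9](N)[CH3:5]` one methyl group of the dimethylamino unit changes its nitrogen partner: C5-N9 forms and C5-N4 breaks.

Atom by atom, the IAO charge, at B3LYP-D3(BJ)/def2-SVP, in e at the reactant end of the path, then at the transition state, then at the product end: N9 -0.36, -0.21, -0.04; C5 -0.29, -0.32, -0.28; N4 -0.18, -0.26, -0.35; C6 0.12, 0.20, 0.25; N3 -0.03, -0.14, -0.26. N3 is the protonated nitrogen drawn with the formal positive charge, placed between the central carbon C6 and the anionic nitrogen, and the largest shift toward negative charge among the labelled atoms on the way to the transition state is N3's: 0.11 e. N9 is the nitrogen drawn with the formal negative charge, the one that bears the amino group and receives the methyl carbon; in the calculation the largest shift toward positive charge among the labelled atoms on the way to the transition state is N9's: 0.15 e. Of the whole shift in charge on the labelled atoms about half lies before the transition state.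

Once more in the order reactant end of the path, transition state, product end, the bonds that change have these Wiberg orders (IAO basis, at B3LYP-D3(BJ)/def2-SVP): C5-N9 0.03, 0.44, 1.01; C5-N4 1.00, 0.45, 0.01; C6-N4 1.11, 1.49, 1.77; N3-C6 1.42, 1.26, 1.12. Over the bonds that form or break (C5-N9 and C5-N4), and not over those that only change their order, the synchronicity at the transition state comes to 0.86; at 1 all of them would have gone through the same share of their change in bond order. The methyl carbon C5 is the shared end of both of these bonds, and in the mode that belongs to the single imaginary frequency of 478i cm-1 at the transition state, C5-N4 has the largest share of the stretching of the two forming and breaking bonds: 63%. N3 is no end of C5-N4; in the drawing it lies two bonds from N4, with C6 between them, and it is the direct neighbour of N9. N9 likewise is no end of C5-N4 and sits at the other side of the N4, C6, N3 chain. For the passage of the methyl group from the amidine nitrogen to the hydrazine nitrogen the computed path shows a 50.0 kcal/mol barrier in electronic energy above the minimum at the reactant end of the path at ωB97M-V/def2-TZVP//B3LYP-D3(BJ)/def2-SVP in the gas phase.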